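`[NH:7]([C:6]([C@H:8]([NH:5]C(=[O:3])[C@H](N)C)CCc1ccccc1)=[O:1])[c:2]1cc2ccccc2nc1`

A quinoline, a benzene ring fused to a pyridine ring, is joined through its ring carbon C2 to the amide nitrogen N7 in `[NH:7]([C:6]([C@H:8]([NH:5]C(=[O:3])[C@H](N)C)CCc1ccccc1)=[O:1])[c:2]1cc2ccccc2nc1`, molecule A. On the other side of the amide, C6 leads to C8, which carries a phenylethyl chain and, through N5, an alanine unit whose carbonyl oxygen is O3. A benzimidazole, a benzene ring fused to an imidazole ring, takes the same place in `[C:15]([c:14]1cccs1)(=[O:12])[NH:10][c:9]1[n:13](CCCN)c2ccccc2n1`, molecule B: its ring carbon C9 lies between N13 and the second ring nitrogen and holds the amide nitrogen N10, N13 carries an aminopropyl chain, and the carbonyl carbon C15 is attached to C14 of a thiophene ring. In each the step is a turn around the carbon-nitrogen bond of an N-aryl amide. Alike in both drawings are the oxygen on the carbonyl carbon and the hydrogen and aromatic ring carbon on the nitrogen. The neighbours differ at both ends of the axis: C6 bears the saturated carbon C8 where C15 bears the aromatic C14, and C2 has carbon neighbours in its ring where C9 has nitrogen neighbours. Behind both energies and geometries stands a neural network potential named OrbMol v2. Molecule A is taken first. Barriers count from the first minimum, as gas-phase electronic energy. The rotation crosses a barrier of 18.3 kcal/mol for molecule A. One starting conformer of each molecule was followed. Counted from the start, the final form of molecule A is 3.3 kcal/mol higher. That same saddle costs 15.0 kcal/mol for the reverse step of molecule A. C2 and H7 of molecule A trade places: C2 is on the side of O1 in the form it leaves, H7 in the form it reaches. The dihedral angle O1-C6-N7-H7 of molecule A goes from about -175° in the form it leaves to 76° at the saddle point and to about 5° in the form it reaches; in the form it leaves the torsion angle O1-C6-N7-C2 of molecule A is about -10°, at the saddle point -53°, in the form it reaches about -175°. At the transition state both groups on N7 of molecule A lean toward O1, one on each face of the carbonyl plane. In the form it leaves C6-N7 of molecule A is 1.36 Å, at the saddle point 1.45 Å, in the form it reaches 1.36 Å, while the total of the bond angles around N7 of molecule A moves from 359° through about 340° at the transition state to 360°. C6-O1 of molecule A moves from 1.21 Å through 1.20 Å in the transition state to 1.22 Å. The distance H7···O3 of molecule A reads 4.9 Å at the saddle, against 2.0 Å in the form it leaves and 5.0 Å in the form it reaches. A turn about C8-C6 of molecule A comes with the motion: the dihedral angle N5-C8-C6-O1 of molecule A moves from about 110° through 16° in the transition state to about 45°. N7-C2 of molecule A turns as well on the way. OrbMol v2 was trained to match ωB97M-V with def2-TZVPD. The second rotation presents a saddle point 12.9 kcal/mol above the start for molecule B. The step of molecule B ends 4.1 kcal/mol above its start. Its final form faces 8.8 kcal/mol for the reverse step of molecule B. In the form it leaves C9 of molecule B stands on the side of O12, and in the form it reaches H10 does. At the transition state C9 and H10 of molecule B straddle the carbonyl plane and lean toward O12. In the form it leaves the torsion O12-C15-N10-H10 of molecule B is about -155°, at the saddle point 81°, in the form it reaches about 0°; the dihedral angle O12-C15-N10-C9 of molecule B is about -10° in the form it leaves, -58° at the transition state and about -140° in the form it reaches. C15-N10 of molecule B is 1.38 Å in the form it leaves, 1.46 Å at the saddle and 1.40 Å in the form it reaches. At the saddle point the sum of the three bond angles at N10 of molecule B comes to about 345°; it is 352° in the form it leaves and 349° in the form it reaches. C15-O12 of molecule B is 1.21 Å in the form it leaves, 1.20 Å at the saddle point and 1.21 Å in the form it reaches. C15-C14 of molecule B goes from 1.48 Å in the form it leaves to 1.46 Å at the transition state and to 1.47 Å in the form it reaches. The group joined through C9-N10 of molecule B turns as well: the twist about C9-N10 (zero when flat) of molecule B moves from about 60° through about 25° in the transition structure to about 15°. Each molecule has a single located transition state here, and more may exist. Set side by side, the saddles of the pair give a single difference. The barrier of molecule A is 5.4 kcal/mol higher than that of molecule B. The alanine unit and the phenylethyl chain belong to molecule A, the aminopropyl chain to molecule B. These molecules differ in more than the groups beside the axis.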